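Here is the step as drawn, `C[CH:9]=[O:5].C[CH2:8][N:2](N)N>>C[C@H:9]([O:5][CH2:8]C)[N:2](N)N`, and the groups at its reacting atoms are plain ones: a methyl group and a hydrogen on the carbonyl carbon C9, and an ethyl group and two amino groups on the nitrogen N2. Its class: steps of two public data sets, computed anew, in which bonds between the same elements form, break and change their order in the same pattern.

The first molecule, `C[CH:9]=[O:5]`, is acetaldehyde, with C9 double-bonded to O5 and that oxygen bearing nothing else. The second molecule, `C[CH2:8][N:2](N)N`, is a chain of three nitrogen atoms with N2 at its centre. N2 carries both outer nitrogens, each of them an amino group, and the ethyl group, which is joined through its methylene carbon C8. Besides N2, C8 bears two hydrogens and a methyl group. Neither molecule has a ring or a formal charge as drawn.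

Four bonds change in the step. Two bonds form: N2-C9 joins the central nitrogen to the carbonyl carbon, and C8-O5 joins the methylene carbon of the ethyl group to the carbonyl oxygen. One bond breaks: C8-N2, the bond that held the ethyl group on nitrogen. C9-O5 drops to a single bond. At the saddle point the reacting atoms N2, C9, O5 and C8 form a ring of four atoms. Both nitrogen-nitrogen bonds stay as drawn, and so do the methyl groups on C9 and C8.

In the product, `C[CH2:8][O:5][C@@H:9](C)[N:2](N)N`, C9 bears O5 and N2 beside its methyl group and hydrogen, and it is drawn as a defined stereocentre. O5 now bears the ethyl group, and N2 keeps its two amino groups.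

On geometries from B3LYP-D3(BJ)/def2-SVP throughout: electronic energies in the gas phase, with barriers from the separated molecules. This step's barrier reads 62.8 kcal/mol at B3LYP/def2-SVP and 56.0 kcal/mol at B3LYP-D3(BJ)/def2-SVP, a move by -6.8 kcal/mol. Its class, 121 steps computed alike, has a median of -5.4 kcal/mol for that change, with eight of ten from -7.3 kcal/mol to -4.1 kcal/mol: this step lies inside that span. Add the class's median to a barrier at B3LYP/def2-SVP: in eight of ten or more of these steps the sum lay within 1.9 kcal/mol of the barrier at B3LYP-D3(BJ)/def2-SVP; on a next step of the class allow for as much. This step's own sum, 57.4 kcal/mol, misses its barrier at B3LYP-D3(BJ)/def2-SVP by 1.4 kcal/mol: within the allowance; taken as it is, the barrier at B3LYP/def2-SVP misses that at B3LYP-D3(BJ)/def2-SVP by 6.8 kcal/mol; this step is one of the 121 steps counted.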